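In `CC(C)/[CH:1]=[S+:2]/[O-:3].C[C:5](C)=[CH:6]C(F)F>>CC(C)[C@@H:1]1[S:2][O:3][C:5](C)(C)[C@H:6]1C(F)F` two bonds have to be made, C1-C6 and O3-C5. The step drawn here, read from left to right, is a 1,3-dipolar cycloaddition of a sulfine (a thiocarbonyl oxide) to an alkene. The sulfine `CC(C)/[CH:1]=[S+:2]/[O-:3]` is a chain of three atoms, C1, S2 and O3. C1 bears one hydrogen and an isopropyl group and is joined to S2 by a double bond. S2 carries the formal positive charge, and O3, the terminal atom of the chain, carries the formal negative charge. The alkene `C[C:5](C)=[CH:6]C(F)F` has its double bond between C5 and C6. C5 bears two methyl groups, and C6 bears one hydrogen and a difluoromethyl group, whose two fluorine atoms stand outside the set of reacting atoms. The two ends of the sulfine chain are the atoms that bond to the alkene: C1 bonds to C6, the carbon with the difluoromethyl group, and O3 bonds to C5, the carbon with the two methyl groups. S2, the middle atom of the chain, takes on no new partner. C1-S2 drops to a single bond, and C6-C5 drops to a single bond. S2-O3 is drawn as a single bond on both sides of the arrow. At the saddle point the reacting atoms form a ring of five atoms, and the transition state is exo. The product `CC(C)[C@@H:1]1[S:2][O:3][C:5](C)(C)[C@H:6]1C(F)F` has a new saturated ring of five atoms, in which sulfur and oxygen are neighbours, and it carries no formal charge. C1 and C6 are stereocentres as drawn, and C5 now has four neighbours, all of them heavy atoms. Barriers from the separated molecules, in electronic energy, in the gas phase, on geometries optimised at B3LYP-D3(BJ)/def2-SVP. This step's barrier reads 16.2 kcal/mol at M06-2X/def2-TZVP and 16.1 kcal/mol at ωB97M-V/def2-TZVP, a move by -0.1 kcal/mol. Its class, 423 steps computed alike, has a median of +0.3 kcal/mol for that change, with eight of ten from -0.3 kcal/mol to +0.8 kcal/mol: this step lies inside that span. The class's median move, +0.3 kcal/mol, is small: what counts on a next step of this class computed alike is the allowance: the barrier at M06-2X/def2-TZVP with the median added came within 0.6 kcal/mol of the barrier at ωB97M-V/def2-TZVP in eight of ten or more of these steps. Held against this step: the sum, 16.5 kcal/mol, lies 0.4 kcal/mol from the barrier at ωB97M-V/def2-TZVP, 16.1 kcal/mol: inside the allowance.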